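Take the step as drawn: `COc1ccc(Nc2nc(N3C[C@@H](C)N[C@@H](C)C3)ncc2F)[c:2]c1N(C[CH:1]=[CH2:9])C(=O)c1cccc(Br)c1>>COc1ccc(Nc2nc(N3C[C@@H](C)N[C@@H](C)C3)ncc2F)[c:2]2c1N(C(=O)c1cccc(Br)c1)C[C@H:1]2[CH2:9]`. C1-C2 is the one bond that has to be made, and none has to be broken. C9-C1 falls to a single bond. What sits around these atoms? C2 is a ring carbon with no hydrogen and an open valence. One neighbour of C2 carries the amide nitrogen, and the other carries the nitrogen leading to the fluorinated pyrimidine ring. The amide nitrogen also bears the bromobenzoyl group and the allyl group. C1 is the inner alkene carbon of that allyl group, one methylene away from the amide nitrogen, and C9 is its terminal carbon.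

What happens here is a closure of a five-membered ring by an aryl radical onto an allyl group.

What has to be known next? How near must C2 come to C1 at the transition state, and how far has the double bond changed there? The calculation gives C9-C1 measuring 1.32 Å at the path's start. The forming bond appears as C1-C2 at 2.30 Å in the transition structure, beside a C9-C1 distance of 1.34 Å in the transition structure. The closed ring has C1-C2 at 1.53 Å at the product end of the path, with C9-C1 at 1.48 Å at the product end of the path.

Those are lengths. How high is the step itself, and where does it finish?

Numbers mean gas-phase free energy (low modes after Grimme, at 298 K and 1 atm), measured from the starting minimum. A neural network potential named OrbMol v2 provided the coordinates and energies. The step faces a barrier that comes to 5.0 kcal/mol. It closes with a reaction energy of -30.0 kcal/mol between the path's two minima. The barrier is that of a single initial conformer. The potential approximates ωB97M-V in def2-TZVPD.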